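We begin with what the forecaster could see: the structures, the bonds that change, the level, the medium and the question put to it. It could see no number of the calculation. So let us put on the board what it had in front of it: `Cn1cc[n:9]c1.CC[C@H](C)[CH2:2][Cl:3]>>CC[C@H](C)[CH2:2][n+:9]1ccn(C)c1.[Cl-:3]`. As drawn, from left to right, this step is a Menshutkin-type alkylation of an azine or azole at nitrogen by an alkyl halide. Partner A is `Cn1cc[n:9]c1`, which bears N9, and partner B is `CC[C@H](C)[CH2:2][Cl:3]`, which bears C2 and Cl3.

The ring of partner A has five atoms, two of them nitrogen. A methyl group stands on one nitrogen, and N9 is the other. In partner B, C2 is a methylene carbon that carries Cl3, and its neighbour bears a methyl group, an ethyl group and one hydrogen. Reading the drawing, N9-C2 forms and C2-Cl3 breaks, so two neutral molecules end as a ring cation and a chloride ion.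

The forecaster pictured N9 attacking C2 from the side opposite Cl3. It judged that the branching one atom away from C2 would make that approach somewhat harder, but that it would not block it. It reasoned that the ring should spread the positive charge developing on N9, and that this should help. The forecaster thought chloride a decent leaving group, and it expected the polar medium to stabilise the separating charges reasonably. It thought the alkylation sluggish, and it expected the branching to nudge the barrier upward. The forecaster expected C2-Cl3 to be stretched well beyond its normal length, and it expected N9-C2 to stay considerably longer than its final value. It concluded that the two bonds would be stretched by comparable fractions, and that the transition state would be central.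

With that on the board, we turn to the calculation, and we take the separate partners before anything else. Partner A offers the HOMO of partner A at -6.6 eV at B3LYP-D3(BJ)/ma-def2-SVP (with p functions on hydrogen) and the LUMO of partner A at 0.0 eV at B3LYP-D3(BJ)/ma-def2-SVP (with p functions on hydrogen). Partner B offers the HOMO of partner B at -8.2 eV at B3LYP-D3(BJ)/ma-def2-SVP (with p functions on hydrogen) and the LUMO of partner B at 0.2 eV at B3LYP-D3(BJ)/ma-def2-SVP (with p functions on hydrogen). The gap from the HOMO of partner A to the LUMO of partner B at B3LYP-D3(BJ)/ma-def2-SVP (with p functions on hydrogen), 6.7 eV, is smaller than the gap from the HOMO of partner B to the LUMO of partner A at B3LYP-D3(BJ)/ma-def2-SVP (with p functions on hydrogen), 8.3 eV.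

Now we go to the saddle point, and we take the breaking bond to begin with. The path opens with C2-Cl3 at 1.84 Å at the reactant end of the path, and the optimised saddle point has C2-Cl3 at 2.32 Å at the transition state. The forecast of 2.35 Å for C2-Cl3 is 0.03 Å longer than the calculated value and counts as a hit. On the other side of the carbon we write down N9-C2 at 2.30 Å, and the path closes with N9-C2 at 1.47 Å at the product end of the path. The blind forecast of 2.15 Å for N9-C2 at the transition state is 0.15 Å shorter than the calculated value and counts as a hit. Still, the two bonds are stretched less evenly than the forecaster expected, with N9-C2 stretched by the larger fraction.

How far has each bond come at the saddle point? The charges are IAO charges and the bond orders are of Wiberg's kind, in the IAO basis, at B3LYP-D3(BJ)/ma-def2-SVP (with p functions on hydrogen). The structure carries a bond order of 0.24 for N9-C2 at the transition state and a bond order of 0.50 for C2-Cl3. N9-C2 has made 25% of its change in bond order, and C2-Cl3 has made 47% of its change in bond order. The two forming and breaking bonds have made 36% of their change in bond order on average. At the transition state, C2-Cl3 is further along than N9-C2, and the calculation assigns a synchronicity of 0.70 at the transition state. The blind forecast that the transition state would be central does not hold: the saddle point is early.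

At the three reacting atoms, we can set each reactant charge beside its saddle-point value. We write up a charge of -0.40 e on N9 at the reactant end of the path beside a charge of -0.28 e on N9 at the transition state. Under those stand a charge of -0.20 e on C2 at the reactant end of the path and a charge of -0.05 e on C2 at the transition state. The third line of the board has a charge of -0.19 e on Cl3 at the reactant end of the path and a charge of -0.63 e on Cl3 at the transition state. Along the path the bonds change in one stage.

That leaves the energies, and we need to agree on how they are counted. Energies are given in electronic energy at ωB97M-V/def2-TZVP//B3LYP-D3(BJ)/ma-def2-SVP (with p functions on hydrogen) in a conductor-like polarizable continuum model of acetonitrile and a barrier is counted from the complex of the two partners, unless something else is named; the geometries were optimised in that medium too. Across the whole step, the calculation has a -19.7 kcal/mol reaction energy in electronic energy between the minima at the two ends of the path at ωB97M-V/def2-TZVP//B3LYP-D3(BJ)/ma-def2-SVP (with p functions on hydrogen) in a conductor-like polarizable continuum model of acetonitrile. The climb to the saddle point comes out as a barrier of 24.7 kcal/mol in electronic energy above the complex of the two partners at ωB97M-V/def2-TZVP//B3LYP-D3(BJ)/ma-def2-SVP (with p functions on hydrogen) in a conductor-like polarizable continuum model of acetonitrile. The blind forecast of 25.0 kcal/mol for the barrier in electronic energy above the complex of the two partners at ωB97M-V/def2-TZVP//B3LYP-D3(BJ)/ma-def2-SVP (with p functions on hydrogen) in a conductor-like polarizable continuum model of acetonitrile lies 0.3 kcal/mol over the calculated value and counts as a hit.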